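The isobutyl member: `CC(C)CC(C)(C)[S@H+:7][SiH2-:8]>>CC(C)CC(C)(C)[S:7][SiH3:8]`

The 2-chlorophenyl member: `CC(C)(c1ccccc1Cl)[S@H+:7][SiH2-:8]>>CC(C)(c1ccccc1Cl)[S:7][SiH3:8]`

The two reactions drawn here belong to one class: read from left to right, each is a shift of a hydrogen from sulfur to silicon in the Lewis adduct of a silylene with a single thiol molecule, the second half of the insertion into the S-H bond, computed in the gas phase.

Same core in both: a sulfur, S7, carrying one hydrogen, H7, and a formal positive charge, is bonded to a silicon, Si8, which has two hydrogens of its own and a formal negative charge. The third bond from S7 goes to a carbon that also bears two methyl groups. In each reaction Si8-H7 forms and S7-H7 breaks, in the same step. S7 and Si8 stay joined by a bond drawn single on both sides.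

The one changed group is the remaining substituent on that carbon. In the isobutyl member it is a branched, saturated chain of four carbons, attached through its methylene end. In the 2-chlorophenyl member it is a benzene ring attached directly, with a chlorine on the ring carbon beside the point of attachment. Either way the group sits on the carbon bonded to S7: next to a reacting atom, on neither S7 nor Si8.

Products: neutral silyl sulfides with no formal charges drawn. S7 has two bonds, one to that carbon and one to Si8, and Si8 bears three hydrogens, the former H7 among them.

All barriers here are electronic energies in the gas phase; no structure is optimised anew for either level: the geometries are those of B3LYP-D3(BJ)/def2-SVP; at 1.0 kcal/mol or less a gap counts as too close to call; the two barriers have the same kind of zero: the reactant at its lowest located minimum.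

The isobutyl member's barrier stands at 20.8 kcal/mol and the 2-chlorophenyl member's at 19.7 kcal/mol at M06-2X/def2-TZVP; the gap is 1.1 kcal/mol, and the lower barrier is the 2-chlorophenyl member's.

The barriers at ωB97M-V/def2-TZVP are 22.1 kcal/mol for the isobutyl member and 21.1 kcal/mol for the 2-chlorophenyl member; the gap, 1.0 kcal/mol, is too close to call.

From M06-2X/def2-TZVP to ωB97M-V/def2-TZVP the isobutyl member's barrier moves by +1.3 kcal/mol and the 2-chlorophenyl member's by +1.4 kcal/mol; the 2-chlorophenyl member's barrier less the isobutyl member's makes a gap of -1.1 kcal/mol before the change and of -1.0 kcal/mol after, a move of 0.1 kcal/mol.

Among 123 counted pairs that 117 reactions of the class form, the same change of level moves a barrier by 1.1 kcal/mol in the median and a pair's gap by 0.1 kcal/mol, sizes without sign; eight of ten gaps move by 0.3 kcal/mol or less; where the gap is called at M06-2X/def2-TZVP, in 61 pairs, the order holds at ωB97M-V/def2-TZVP in 57, turns in none and is too close to call in 4; the class's count takes in this pair too.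

With a further pair of the class in view, what the gap is at M06-2X/def2-TZVP serves as the estimate at ωB97M-V/def2-TZVP, and eight of ten stay within 0.3 kcal/mol of that; a single barrier is another matter: its median move, 1.1 kcal/mol, is at least twice the gap's, 0.1 kcal/mol; none of these numbers says how accurate either level is.

Here the gap moves by 0.1 kcal/mol, which is within the allowance of 0.3 kcal/mol; the order of the two is called at M06-2X/def2-TZVP and too close to call at ωB97M-V/def2-TZVP.

How often such an estimate holds was counted on some computed cases of the class; for further cases it may hold less often.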